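Right, everyone, let's begin with the drawing. Here is the starting molecule with its labels: `Clc1cccc([C:1]2=[CH:4][CH:8]=[CH:7][CH2:5][S:9]2)c1`. You are looking at a six-membered ring that holds one sulfur, S9. What stands next to that sulfur? On one side you have C1, which carries a benzene ring with a chlorine meta to the point of attachment. On the other side you have C5, a saturated carbon with two hydrogens and no substituent. C1 also bears a double bond to C4, and a second double bond joins C7 and C8.

Now you can read the whole change, with the same labels on both sides: `Clc1cccc([C:1]2=[CH:4][CH:8]=[CH:7][CH2:5][S:9]2)c1>>Clc1cccc([C:1](/[CH:4]=[CH:8]\[CH:7]=[CH2:5])=[S:9])c1`. What must happen to the bonds? S9-C5 breaks. S9-C1 rises to a double bond, C4-C1 and C7-C8 drop to single bonds, and C4-C8 and C5-C7 rise to double bonds. The step drawn here, read from left to right, is a six-electron ring opening of a 2H-thiopyran, in which the bond from sulfur to the saturated ring carbon breaks, to an open-chain thiocarbonyl compound with a cis middle double bond.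

So how high is the barrier, and what exactly do you mean when you say "the barrier"? From which point do you count it? What happens to it when you change the method, or place a continuum around the molecule? Let's take those questions one at a time, and begin by fixing the convention. The level here is ωB97M-V/def2-TZVP//B3LYP-D3(BJ)/def2-SVP in the gas phase and the kind of energy electronic energy, save where another is named; a barrier is measured from the reactant at its lowest located minimum.

On that footing, the calculation places the saddle point at a barrier of 33.8 kcal/mol at ωB97M-V/def2-TZVP//B3LYP-D3(BJ)/def2-SVP in the gas phase, in electronic energy, above the reactant at its lowest located minimum.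

Where does the count start? Only one molecule reacts here, so you have no separated partners to count from. The minimum at the reactant end of the path is a starting point of its own, and from there you get a barrier of 33.8 kcal/mol at ωB97M-V/def2-TZVP//B3LYP-D3(BJ)/def2-SVP in the gas phase, in electronic energy, above the minimum at the reactant end of the path.

What happens when only the method for the energy changes? Keeping the structures of the saddle point and of the minima on both sides as B3LYP-D3(BJ)/def2-SVP gave them, the barrier in electronic energy above the reactant at its lowest located minimum in the gas phase is 26.6 kcal/mol at B3LYP-D3(BJ)/def2-SVP, 27.0 kcal/mol at B3LYP-D3(BJ)/def2-TZVP, 31.1 kcal/mol at PBE0-D3(BJ)/def2-SVP, 31.6 kcal/mol at ωB97X-D/6-311+G(d,p) and 33.8 kcal/mol at ωB97M-V/def2-TZVP.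

Now take three shifts, each counted from the level of the geometries. To begin with, going from B3LYP-D3(BJ)/def2-SVP to B3LYP-D3(BJ)/def2-TZVP//B3LYP-D3(BJ)/def2-SVP, in electronic energy in the gas phase, moves the barrier, counted from the reactant at its lowest located minimum, by 0.4 kcal/mol, which counts as about the same. Next, going from B3LYP-D3(BJ)/def2-SVP to PBE0-D3(BJ)/def2-SVP//B3LYP-D3(BJ)/def2-SVP, in electronic energy in the gas phase, raises the barrier, counted from the reactant at its lowest located minimum, by 4.5 kcal/mol. Finally, going from B3LYP-D3(BJ)/def2-SVP to ωB97X-D/6-311+G(d,p)//B3LYP-D3(BJ)/def2-SVP, in electronic energy in the gas phase, raises the barrier, counted from the reactant at its lowest located minimum, by 5.0 kcal/mol.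

And the surrounding continuum? You have four models to go through, taken in two pairs. Here is the opening pair. Going from the gas phase to a conductor-like polarizable continuum model of acetonitrile at B3LYP-D3(BJ)/def2-SVP, in electronic energy, moves the barrier, counted from the reactant at its lowest located minimum, by 0.4 kcal/mol, which counts as about the same. Going from the gas phase to the SMD (solvation model based on density) continuum model of acetonitrile at B3LYP-D3(BJ)/def2-SVP, in electronic energy, moves the barrier, counted from the reactant at its lowest located minimum, by 0.1 kcal/mol, which counts as about the same. Then comes the second pair. Going from the gas phase to a conductor-like polarizable continuum model of toluene at B3LYP-D3(BJ)/def2-SVP, in electronic energy, moves the barrier, counted from the reactant at its lowest located minimum, by 0.2 kcal/mol, which counts as about the same. Going from the gas phase to the SMD (solvation model based on density) continuum model of toluene at B3LYP-D3(BJ)/def2-SVP, in electronic energy, moves the barrier, counted from the reactant at its lowest located minimum, by 0.0 kcal/mol, which counts as about the same.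

Where does the step lead? It leads to the open chain `[CH2:5]=[CH:7]/[CH:8]=[CH:4]\[C:1](=[S:9])c1cccc(Cl)c1`, with sulfur now on C1 as a thiocarbonyl group. The ring opening has a 26.4 kcal/mol reaction energy at ωB97M-V/def2-TZVP//B3LYP-D3(BJ)/def2-SVP in the gas phase, in electronic energy, between the minima at the two ends of the path. The same step shows a 21.3 kcal/mol reaction energy at B3LYP-D3(BJ)/def2-SVP in the gas phase, in electronic energy, between the minima at the two ends of the path.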